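Which bonds have to be made and which broken between the labelled atoms of `[CH:9]#[N+:2][NH-:5].CO[C:1]#[C:8]C>>CO[c:1]1[cH:9][n:2][nH:5][c:8]1C`?

As drawn, from left to right, this step is a 1,3-dipolar cycloaddition of a nitrile imine to an alkyne.

What are the two molecules? The nitrile imine, `[CH:9]#[N+:2][NH-:5]`, is a chain of three heavy atoms: C9, N2 and N5. C9 is joined to N2 by a triple bond and bears one hydrogen. N2 stands in the middle of the chain, carries a formal positive charge and is joined by a single bond to N5. N5 carries a formal negative charge and bears one hydrogen. The alkyne, `CO[C:1]#[C:8]C`, has its triple bond between C1 and C8.

Which groups stand on the reacting atoms? C1 bears a methoxy group, joined through its oxygen. C8 bears a methyl group. Each carbon of the alkyne thus has one substituent, and the two substituents differ. At the two ends of the nitrile imine the substituents are hydrogens, one on C9 and one on N5.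

Which atoms meet? The new bonds join the ends of the chain to the ends of the alkyne. C9-C1 forms between the carbon bearing hydrogen and the carbon bearing the methoxy group. N5-C8 forms between the nitrogen bearing hydrogen and the carbon bearing the methyl group. Two bonds form, and no bond breaks.

What does the product look like? In `CO[c:1]1[cH:9][n:2][nH:5][c:8]1C`, the atoms C1, C9, N2, N5 and C8 stand in one five-membered ring of three carbons and two adjacent nitrogens. C9-N2, drawn triple in the nitrile imine, is drawn as an aromatic ring bond here. C1-C8, drawn triple in the alkyne, is drawn as an aromatic ring bond as well. The methoxy group stays on C1, the methyl group stays on C8, and the hydrogens stay on C9 and N5. The product is drawn with no formal charges.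

What lies between the two sides? At the saddle point of this step, the reacting atoms C9, N2, N5, C8 and C1 form a ring of five atoms. The path runs down from that saddle point to its two ends, the complex of the two molecules on one side and the product on the other.

How far a bond has come means the share that it has made of its change in Wiberg bond order between the path's two ends; energies are electronic, at B3LYP-D3(BJ)/def2-SVP, in the gas phase, counted from the complex of the two partners. The step has a barrier of 14.2 kcal/mol and a reaction energy of -106.7 kcal/mol. The saddle point in numbers: C9-C1 2.23 Å (bond order 0.24) and N5-C8 2.61 Å (bond order 0.16).

On the mean the two forming bonds have come 15% of their way at the saddle point; the 149 steps of its class computed alike show a median of 15%, eight of ten between 13% and 17%: this step lies inside that span. Halved at the median of their reaction energies, -107.9 kcal/mol, these steps show a median of 14% at the saddle points of the more downhill half and of 16% in the other half: in this class the two halves do not part clearly; this step is of the less downhill half. Three classes, computed alike and ordered by their median reaction energies, each with that median and, behind it, the median of how far the bonds have come at its saddle points: this step's own class, 149 steps: -107.9 kcal/mol, 15%; 43 steps of the kind a 4 pi electrocyclic ring closure of a pentadienyl cation: -19.5 kcal/mol, 29%; 210 steps of the kind an electrocyclic ring opening of a cyclobutene: -9.5 kcal/mol, 45%.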